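`CC(C)(c1cccc(Cl)c1)[C:6]#[CH:2].C[S:8][OH:1]>>CC(C)(c1cccc(Cl)c1)/[CH:6]=[CH:2]/[S@:8](C)=[O:1]`

`CC(C)(Cl)[C:6]#[CH:2].C[S:8][OH:1]>>CC(C)(Cl)/[CH:6]=[CH:2]/[S@:8](C)=[O:1]`

Read from left to right, both reactions drawn here are of one class: each is a syn addition of a sulfenic acid to an alkyne over five centres, giving the vinyl sulfoxide.

The single change between the two structures is one group on the carbon that carries the alkyne: the 3-chlorophenyl member has a benzene ring there, with a chlorine at its meta position, and the chloro member has a chlorine atom in the same place. Each alkyne is terminal. C2 is the end carbon and bears a hydrogen, and C6 is the inner alkyne carbon. C6 is bonded to a carbon with no hydrogen on it, which holds two methyl groups and the changed group. That carbon makes and breaks no bond in the drawing. The changed group therefore sits one carbon away from C6.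

The partner is the same in both members: methanesulfenic acid, with a methyl group on S8, S8 bonded to O1, and O1 carrying H1. Two bonds form and one breaks. C2-S8 forms, joining the sulfur to the end carbon of the alkyne. C6-H1 forms, placing the acid's hydrogen on the inner alkyne carbon. O1-H1 breaks, leaving O1 bonded to sulfur alone. C6-C2 is drawn triple in the alkyne and double in the product, and the sulfur-oxygen bond, drawn single in the acid, is drawn double in the product. Each product is a vinyl sulfoxide: S8 carries its methyl group, O1 and C2, and the drawing puts S8 and the carbon bearing the changed group on opposite sides of the C6-C2 double bond.

Every barrier below is computed at B3LYP-D3(BJ)/def2-SVP in the gas phase; the geometries come from B3LYP-D3(BJ)/def2-SVP for both kinds of energy, the harmonic frequencies from the same level; for either member a barrier is the height above the separated molecules; two barriers that lie 1.0 kcal/mol or less apart count as too close to call; the free energies are for 298.15 K, each molecule taken as an ideal gas at 1 atm; the free energy, unlike the electronic energy, counts that two separate molecules give up free motion to reach one saddle point.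

The 3-chlorophenyl member's barrier stands at 8.5 kcal/mol and the chloro member's at 6.8 kcal/mol in electronic energy; the chloro member's is the lower by 1.7 kcal/mol.

The barriers in free energy are 19.4 kcal/mol for the 3-chlorophenyl member and 18.1 kcal/mol for the chloro member, a gap of 1.3 kcal/mol with the chloro member as the lower.

The barriers move by +10.9 kcal/mol for the 3-chlorophenyl member and by +11.3 kcal/mol for the chloro member between electronic energy and free energy; with its sign, as the chloro member's barrier less the 3-chlorophenyl member's, the gap reads -1.7 kcal/mol and then -1.3 kcal/mol: a move of 0.4 kcal/mol.

Over 274 counted pairs, made of 197 reactions of this class, a gap moves by 0.3 kcal/mol in the median where a barrier moves by 10.3 kcal/mol (sizes alone), and by 0.7 kcal/mol or less in eight pairs of ten; counted over the 119 pairs whose gap is called in electronic energy: the same order in free energy in 101, the other order in none, too close to call in 18; this pair is among those counted.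

When a further pair of the class is taken up, the estimate of the gap in free energy is the gap in electronic energy, to within 0.7 kcal/mol in eight cases of ten; a single barrier is another matter: its median move, 10.3 kcal/mol, is at least twice the gap's, 0.3 kcal/mol; the 0.7 kcal/mol comes from the spread of the gaps' moves and says nothing of the error of the harmonic treatment.

This pair's own move of the gap, 0.4 kcal/mol, lies within the 0.7 kcal/mol that covers eight cases of ten; the chloro member has the lower barrier in electronic energy and in free energy alike: the order holds.

How often such an estimate holds was counted on some computed cases of the class; for further cases it may hold less often.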